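`C=C[N:6]=[N+:7]=[N-:3].FC(F)(F)[C:5]#[C:4]C(F)(F)F`

How high is the barrier when an azide closes a ring onto this alkyne, and what changes with the group on N6?

Start with what sits on the reacting atoms, as drawn. Take the vinyl member: the azide is `C=C[N:6]=[N+:7]=[N-:3]` and the alkyne is `FC(F)(F)[C:5]#[C:4]C(F)(F)F`. The azide chain runs N6, N7, N3, and N3 is its terminal atom, bearing nothing else. N6 is the one atom of the three that carries a group, and that group is the position that varies. On the alkyne, C4 and C5 are joined to each other and each bears one trifluoromethyl group, which means the two ends of the triple bond are drawn alike. This alkyne is the same molecule in all four members.

Now the reaction as drawn: `C=C[N:6]=[N+:7]=[N-:3].FC(F)(F)[C:5]#[C:4]C(F)(F)F>>C=C[n:6]1[n:7][n:3][c:4](C(F)(F)F)[c:5]1C(F)(F)F`. N6-C5 forms and N3-C4 forms, and these are the two new bonds in every member. The product `C=C[n:6]1[n:7][n:3][c:4](C(F)(F)F)[c:5]1C(F)(F)F` holds a five-membered ring of three nitrogens and two carbons. The vinyl group stays on N6, and C4 and C5 each keep their trifluoromethyl group.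

What differs sits directly on N6. In the vinyl member, N6 is bonded to a carbon of a carbon-carbon double bond. In the pentafluorophenyl member, `[N-:3]=[N+:7]=[N:6]c1c(F)c(F)c(F)c(F)c1F`, N6 is bonded to a benzene ring whose five other ring carbons each bear a fluorine, two of them right beside the carbon on N6. In the allyl member, `C=CC[N:6]=[N+:7]=[N-:3]`, N6 is bonded to a methylene carbon, and the double bond begins at the next carbon. In the 3-chlorophenyl member, `[N-:3]=[N+:7]=[N:6]c1cccc(Cl)c1`, N6 again sits on a benzene ring, now with a single chlorine, and one ring carbon lies between the carbon on N6 and the carbon bearing the chlorine. Read as drawn, the members fall into two pairs: the pentafluorophenyl and 3-chlorophenyl members have a ring on N6, while the vinyl and allyl members have an open chain there. A second cut sets the allyl member apart from the other three, as the one whose atom on N6 carries no double bond.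

What might one guess from these drawings alone? The forecaster reasoned that the two trifluoromethyl groups would make the alkyne a good electron acceptor, and that donation from the azide into the alkyne would dominate. It reasoned that the group on N6 would decide the ranking through how electron-rich it left the azide and how much conjugation would be lost on bending. The forecaster judged that the allyl group would give the lowest barrier because a saturated carbon on N6 has no conjugation to lose. The forecaster thought that the vinyl group would come second because its lost conjugation should cost less than in a ring, and that the small olefin would raise the azide's donor level. The forecaster expected that the 3-chlorophenyl group would give a barrier above the vinyl case because inductive withdrawal and partly broken ring conjugation should lower the azide's donor ability. The forecaster argued that the pentafluorophenyl group would give the highest barrier of the four because its strong withdrawal should pull the occupied orbitals well down, and that the same conjugation loss would still apply.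

Now for the calculation. The level is ωB97M-V/def2-TZVP//B3LYP-D3(BJ)/def2-SVP in the gas phase, the energies are given in electronic energy and a barrier is counted from the separated molecules, unless something else is named. The blind forecast that the barriers would rise in the order the allyl member, the vinyl member, the 3-chlorophenyl member and the pentafluorophenyl member does not hold: in rising order of the barrier in electronic energy above the separated molecules at ωB97M-V/def2-TZVP//B3LYP-D3(BJ)/def2-SVP in the gas phase: the allyl member, 11.4 kcal/mol; the pentafluorophenyl member, 13.0 kcal/mol; the vinyl member, 14.1 kcal/mol, and the 3-chlorophenyl member, 14.3 kcal/mol, about the same. The spread appears in the calculation as a range of 2.9 kcal/mol between the lowest and the highest value of the barrier in electronic energy above the separated molecules at ωB97M-V/def2-TZVP//B3LYP-D3(BJ)/def2-SVP in the gas phase in the series.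

That leaves the question of what else moves from member to member. Take one quantity at a time, starting with the energy of the whole reaction, from the separate molecules to the ring. In rising order of the reaction energy in electronic energy between the separate, relaxed molecules of the two sides at ωB97M-V/def2-TZVP//B3LYP-D3(BJ)/def2-SVP in the gas phase: the allyl member, -81.9 kcal/mol; the vinyl member, -77.5 kcal/mol; the pentafluorophenyl member, -76.0 kcal/mol, and the 3-chlorophenyl member, -75.9 kcal/mol, about the same.

The second quantity concerns the bonds at the saddle point, and it needs a yardstick. By bond order is meant the Wiberg bond order in the IAO basis, at B3LYP-D3(BJ)/def2-SVP. The transition state is early in all four members. Take the two new bonds of the vinyl member: N6-C5 has covered 22% of the way to its product bond order at the transition state of the vinyl member, and N3-C4 has covered 20% of the way to its product bond order. At the transition state of the vinyl member, N6-C5 and N3-C4 are about equally far along. In the allyl azide, N6-C5 has covered 22% of the way to its product bond order at the transition state of the allyl member, and N3-C4 has covered 19% of the way to its product bond order. N6-C5 and N3-C4 are about equally far along at the transition state of the allyl member. Turning to the pentafluorophenyl member, the two forming bonds have made 21% of their change in bond order on average at the transition state of the pentafluorophenyl member, and N3-C4 and N6-C5 are about equally far along at the transition state of the pentafluorophenyl member. On the 3-chlorophenyl azide, the two forming bonds have made 21% of their change in bond order on average at the transition state of the 3-chlorophenyl member, and at the transition state of the 3-chlorophenyl member, N3-C4 and N6-C5 are about equally far along.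

The third quantity is how evenly the two new bonds change, expressed as a synchronicity. Among the open-chain members the calculation gives a synchronicity of 0.96 at the transition state of the vinyl member and a synchronicity of 0.92 at the transition state of the allyl member. The two members with a ring on N6 come with a synchronicity of 1.00 at the transition state of the pentafluorophenyl member and a synchronicity of 0.98 at the transition state of the 3-chlorophenyl member.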